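When a single group on a diene is exchanged, which quantity at the transition state goes along with the barrier?

The fluoro member, as drawn, shows what all four members share: `F[C:1]([CH:2]=[CH2:3])=[CH2:6].C/[N:8]=[CH:9]/C1CC1>>C[N:8]1[CH2:6][C:1](F)=[CH:2][CH2:3][C@H:9]1C1CC1`. The diene `[CH2:3]=[CH:2][C:1](=[CH2:6])F` meets `C/[N:8]=[CH:9]/C1CC1`, whose carbon-nitrogen double bond joins N8 to C9. N8 carries a methyl group and C9 a cyclopropyl group. Two bonds form in every member, C3-C9 and C6-N8, and the reacting atoms make a ring of six atoms at the transition state. C1-C6 drops to a single bond, C3-C2 drops to a single bond, C9-N8 drops to a single bond, and C2-C1 rises to a double bond. The product `C[N:8]1[CH2:6][C:1](F)=[CH:2][CH2:3][C@H:9]1C1CC1` is a six-membered ring that holds N8, and its remaining double bond joins C1 to C2.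

What, then, differs from member to member? Only the group on C1, and the labels of the reacting atoms stay the same throughout. Beside the fluoro diene stand the methyl diene `[CH2:3]=[CH:2][C:1](=[CH2:6])C`, the trifluoromethyl diene `[CH2:3]=[CH:2][C:1](=[CH2:6])C(F)(F)F` and the methoxy diene `[CH2:3]=[CH:2][C:1](=[CH2:6])OC`. As drawn, the members can be grouped by the atom that is bonded to C1: fluorine in the fluoro member, oxygen in the methoxy member, and carbon in the methyl and trifluoromethyl members. C1 itself takes up no new bond. It is bonded directly to C6, one of the two atoms that do, while C2 stands between C1 and C3. Does a change at this place show up at C6-N8, at C3-C9, or at both?

How high is the climb in each case? Unless something else is named, an energy here is an electronic energy at ωB97M-V/def2-TZVP on geometries from B3LYP-D3(BJ)/def2-SVP in the gas phase and a barrier is counted from the separated molecules. The members are compared by their endo transition states, and the exo ones are left out. In the calculation, in rising order of the barrier in electronic energy above the separated molecules at ωB97M-V/def2-TZVP//B3LYP-D3(BJ)/def2-SVP in the gas phase: the trifluoromethyl member, 21.1 kcal/mol; the methyl member, 30.0 kcal/mol; the fluoro member, 31.2 kcal/mol; the methoxy member, 33.6 kcal/mol. The series spans a range of 12.5 kcal/mol between the lowest and the highest value of the barrier in electronic energy above the separated molecules at ωB97M-V/def2-TZVP//B3LYP-D3(BJ)/def2-SVP in the gas phase in the series.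

What do the two forming bonds look like at these saddle points? The distance C3-C9 is the one to take up now. Across the optimised structures, in rising order of the length of C3-C9 at the transition state: the methoxy member, 2.13 Å; the fluoro member, 2.20 Å, and the methyl member, 2.22 Å, about the same; the trifluoromethyl member, 2.90 Å. Does the C3-C9 distance go along with the barrier?

Among the four members, in every pair that differs in both, the lower barrier in electronic energy above the separated molecules at ωB97M-V/def2-TZVP//B3LYP-D3(BJ)/def2-SVP in the gas phase goes with the longer C3-C9 distance at the transition state; in one further pair the barrier differs though that distance does not.

Now the distance C6-N8. The optimised geometries have C6-N8 measuring 2.02 Å at the transition state of the fluoro member, alongside C6-N8 measuring 2.04 Å at the transition state of the methyl member. Beside these stand C6-N8 measuring 2.06 Å at the transition state of the methoxy member and C6-N8 measuring 1.73 Å at the transition state of the trifluoromethyl member. Does the C6-N8 distance go along with the barrier?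

Among the four members, in every pair that differs in both, the lower barrier in electronic energy above the separated molecules at ωB97M-V/def2-TZVP//B3LYP-D3(BJ)/def2-SVP in the gas phase goes with the shorter C6-N8 distance at the transition state; in two further pairs the barrier differs though that distance does not.

Bond orders come next, and the bond orders are of Wiberg's kind, in the IAO basis, at B3LYP-D3(BJ)/def2-SVP. How far has each new bond come on its way from the reactants to the product? Across the four saddle points, in rising order of the share of its change in bond order that C6-N8 has made at the transition state: the methoxy member, 44%, and the methyl member, 44%, and the fluoro member, 45%, about the same; the trifluoromethyl member, 63%. For the other new bond, C3-C9 stands at 40% of its change in bond order at the transition state of the fluoro member, and C3-C9 stands at 37% of its change in bond order at the transition state of the methyl member. C3-C9 stands at 43% of its change in bond order at the transition state of the methoxy member, and C6-N8 and C3-C9 are about equally far along at the transition state of the methoxy member. C3-C9 stands at 12% of its change in bond order at the transition state of the trifluoromethyl member, and at the transition state of the trifluoromethyl member, C3-C9 is less advanced than C6-N8.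

Where on the path does each saddle point stand? The transition state of the fluoro member is central, and the transition state of the methyl member is central. The transition state of the methoxy member is central, while the transition state of the trifluoromethyl member is early.

One quantity remains, and it belongs to the two ends of the path and to neither saddle point: the energy of the whole change from the two reactants to the ring. The ring closure of the fluoro diene carries a reaction energy for the fluoro member of -32.1 kcal/mol in electronic energy between the separate, relaxed molecules of the two sides at ωB97M-V/def2-TZVP//B3LYP-D3(BJ)/def2-SVP in the gas phase. Beside it stands a reaction energy for the methyl member of -33.0 kcal/mol in electronic energy between the separate, relaxed molecules of the two sides at ωB97M-V/def2-TZVP//B3LYP-D3(BJ)/def2-SVP in the gas phase. Next comes a reaction energy for the methoxy member of -31.7 kcal/mol in electronic energy between the separate, relaxed molecules of the two sides at ωB97M-V/def2-TZVP//B3LYP-D3(BJ)/def2-SVP in the gas phase. The remaining diene gives a reaction energy for the trifluoromethyl member of -36.1 kcal/mol in electronic energy between the separate, relaxed molecules of the two sides at ωB97M-V/def2-TZVP//B3LYP-D3(BJ)/def2-SVP in the gas phase. Does the reaction energy go along with the barrier?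

Among the four members, in every pair that differs in both, the lower barrier in electronic energy above the separated molecules at ωB97M-V/def2-TZVP//B3LYP-D3(BJ)/def2-SVP in the gas phase goes with the lower reaction energy between the separate, relaxed molecules of the two sides; in two further pairs the barrier differs though the reaction energy does not.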